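Right, structures. I write the step down as drawn: `Clc1ccccc1[C:3]([CH:8]=[C:1]=[O:4])=[O:10].C[C:5]#[C:9]C>>C[c:5]1[o:10][c:3](-c2ccccc2Cl)[cH:8][c:1](=[O:4])[c:9]1C`. On the left, C1 carries O4 and is joined to C8, a carbon with one hydrogen. C8 is joined to C3. C3 carries O10 and a phenyl ring, whose chlorine stands on the position next to the attachment. In the partner, C5 and C9 are the two alkyne carbons, and each bears a methyl group. Nothing else sits on them.

Now the bonds. O10-C5 forms. C1-C9 forms. The product holds a six-membered ring with one oxygen in it. C3-C8 rises to a double bond. O10-C3 drops to a single bond, and so does C8-C1. C5-C9 drops to a double bond. As drawn, from left to right, this step is a [4+2] cycloaddition of an alpha-oxoketene with an alkyne to a 4H-pyran-4-one.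

That settles the connectivity. The height is still open. How high is the saddle point? Which number do I even call the barrier, once the kind of energy changes? Which way does each change move it? And where does the step end?

I fix my convention now. Barriers are counted from the separated molecules; unless something else is named they are given in electronic energy, in the gas phase, at ωB97M-V/def2-TZVP//B3LYP-D3(BJ)/def2-SVP.

On that footing the step has a barrier of 20.6 kcal/mol in electronic energy above the separated molecules at ωB97M-V/def2-TZVP//B3LYP-D3(BJ)/def2-SVP in the gas phase. Now I go through the kinds of energy, one at a time. Zero-point energy comes next, and I write down a barrier of 21.8 kcal/mol in electronic energy with zero-point energy above the separated molecules at ωB97M-V/def2-TZVP//B3LYP-D3(BJ)/def2-SVP in the gas phase. Going from electronic energy to electronic energy with zero-point energy at B3LYP-D3(BJ)/def2-SVP in the gas phase raises the barrier, counted from the separated molecules, by 1.2 kcal/mol.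

Enthalpy is my next stop, and here I note a barrier of 21.1 kcal/mol in enthalpy above the separated molecules at ωB97M-V/def2-TZVP//B3LYP-D3(BJ)/def2-SVP in the gas phase. Going from electronic energy to enthalpy at B3LYP-D3(BJ)/def2-SVP in the gas phase moves the barrier, counted from the separated molecules, by 0.5 kcal/mol, which counts as about the same.

Now free energy. The step has a barrier of 34.1 kcal/mol in free energy (harmonic, 1 atm) above the separated molecules at ωB97M-V/def2-TZVP//B3LYP-D3(BJ)/def2-SVP in the gas phase. Going from electronic energy to free energy (harmonic, 1 atm) at B3LYP-D3(BJ)/def2-SVP in the gas phase raises the barrier, counted from the separated molecules, by 13.4 kcal/mol.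

The low modes are my next item. The treatment after Grimme places each vibration's entropy between that of a harmonic oscillator and that of a free rotor, closer to the rotor the softer the vibration, while zero-point energy and enthalpy stay harmonic. Taking the modes that way, I note a barrier of 34.4 kcal/mol in free energy (low modes after Grimme, 1 atm) above the separated molecules at ωB97M-V/def2-TZVP//B3LYP-D3(BJ)/def2-SVP in the gas phase.

The standard state is the last thing I turn. With harmonic modes I write down a barrier of 32.2 kcal/mol in free energy (harmonic, 1 M) above the separated molecules at ωB97M-V/def2-TZVP//B3LYP-D3(BJ)/def2-SVP in the gas phase. With the Grimme modes I write down a barrier of 32.5 kcal/mol in free energy (low modes after Grimme, 1 M) above the separated molecules at ωB97M-V/def2-TZVP//B3LYP-D3(BJ)/def2-SVP in the gas phase.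

That leaves the far end of the path. Where does the step lead?

I note a -53.7 kcal/mol reaction energy in electronic energy between the minima at the two ends of the path at B3LYP-D3(BJ)/def2-SVP in the gas phase.

I also note a -51.0 kcal/mol reaction energy in electronic energy between the minima at the two ends of the path at ωB97M-V/def2-TZVP//B3LYP-D3(BJ)/def2-SVP in the gas phase.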